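`Fc1ccccc1[C:8]#[N+:1][O-:6].COC[C:3]#[CH:9]>>COC[c:3]1[c:8](-c2ccccc2F)[n:1][o:6][cH:9]1`

`Fc1ccccc1[C:8]#[N+:1][O-:6].FC(F)(F)[C:3]#[CH:9]>>Fc1ccccc1-[c:8]1[n:1][o:6][cH:9][c:3]1C(F)(F)F`

Taken from left to right as drawn, each of the two reactions is a 1,3-dipolar cycloaddition of a nitrile oxide to an alkyne.

The single change between the two structures stands on C3: the methoxymethyl member carries a methoxymethyl group there, the trifluoromethyl member a trifluoromethyl group. In each member the left-hand side holds two separate molecules. One is the nitrile oxide, with a fluorophenyl group on C8, a triple bond C8-N1, a positive formal charge on N1 and a negative formal charge on O6. The other is the alkyne, with a triple bond C3-C9 and a hydrogen on C9. The right-hand side holds one molecule, in which C3, C8, N1, O6 and C9 make up a ring of five atoms. Two bonds stand there that the left-hand side lacks, C8-C3 and O6-C9, and these close the ring. No pair of bonded atoms is parted: the triple bonds C8-N1 and C3-C9 of the left-hand side appear as ring bonds on the right-hand side, and the two formal charges are gone. The changed group sits directly on C3, an atom whose bonds change, on both sides. On the left-hand side C3 is an alkyne carbon; on the right-hand side it is a ring carbon bonded to C8 and C9. In the methoxymethyl member the group's methylene carbon is the atom bound to C3, and its oxygen stands one atom beyond that carbon. In the trifluoromethyl member the carbon bound to C3 bears the three fluorines.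

The level B3LYP-D3(BJ)/def2-SVP and the gas phase are common to the four reaction energies; right-hand side less left-hand side, taken between the separate, relaxed molecules of the two sides: that is either member's reaction energy; which member has the lower, that is the more negative, reaction energy is said only for differences above 1.0 kcal/mol; the four numbers rest on the structures optimised at B3LYP-D3(BJ)/def2-SVP, on which the harmonic frequencies are computed at the same level; free energy is meant at 298.15 K, with each molecule as an ideal gas at 1 atm; where two molecules become one, the free motion of two is traded for vibration in one, and the entropy so lost puts the reaction energy in free energy above the electronic one.

In electronic energy, -81.8 kcal/mol is computed as the reaction energy of the methoxymethyl member, -84.6 kcal/mol as that of the trifluoromethyl member, so that the trifluoromethyl member lies 2.8 kcal/mol lower.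

The reaction energies in free energy are -62.7 kcal/mol (the methoxymethyl member) and -66.2 kcal/mol (the trifluoromethyl member); the difference comes to 3.5 kcal/mol, and the lower value belongs to the trifluoromethyl member.

Subtracting the methoxymethyl member's reaction energy from the trifluoromethyl member's gives the energy of a formal exchange: the trifluoromethyl member's reaction forwards, the methoxymethyl member's backwards.

From electronic energy to free energy, +19.1 kcal/mol is the shift of the methoxymethyl member's reaction energy and +18.4 kcal/mol that of the trifluoromethyl member's: the difference goes from -2.8 kcal/mol to -3.5 kcal/mol, a change of 0.7 kcal/mol.

For 245 counted pairs from 172 reactions of the class, the median sizes are 17.8 kcal/mol for the shift of a reaction energy and 0.7 kcal/mol for the change of a difference; in eight pairs out of ten the change stays at 1.3 kcal/mol or less; ranking is possible in electronic energy for 156 pairs: in free energy the ranking comes out the same in 143, opposite in none, too close to call in 13; this pair is one of the pairs counted for the class.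

In the case of one more pair from this class, the difference in electronic energy is kept as the estimate in free energy, with 1.3 kcal/mol either way covering eight cases out of ten; the lower member stays the lower in 143 of 156 pairs that can be ranked; a difference changes by 0.7 kcal/mol in the median, a reaction energy on its own shifts by 17.8 kcal/mol: at least twice as much; what is measured is the change of the kind of energy, not the error of the harmonic treatment.

This pair: a change of 0.7 kcal/mol in the difference, within the 1.3 kcal/mol that covers eight pairs in ten; the ranking is the same both times: the trifluoromethyl member lies lower in electronic energy and in free energy.

How often such an estimate holds was counted on some computed cases of the class; for further cases it may hold less often.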